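`C/[C:5]([CH3:7])=[C:8](\C(F)F)[CH:4]=[O:3]`

Notes for later, reading the drawing first. C5 carries two methyl groups, and one of them is C7, with H7 among its hydrogens. C5 is double-bonded to C8. C8 carries a difluoromethyl group and the carbonyl carbon C4, and C4 is double-bonded to O3. Neither C5 nor C8 holds a hydrogen, and O3 holds none on the left. So the named atoms run in a chain: C7, C5, C8, C4, O3, with H7 at the C7 end.

The step as drawn, left to right: `C/[C:5]([CH3:7])=[C:8](\C(F)F)[CH:4]=[O:3]>>C[C:5](=[CH2:7])/[C:8](C(F)F)=[CH:4]\[OH:3]`.

The step drawn here, read from left to right, is a [1,5] sigmatropic shift of hydrogen from a methyl group, cis to the carbonyl group, to the oxygen of an enone or enal, giving a dienol.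

Reading the two sides against each other: H7 leaves C7 and ends on O3, so H7-O3 forms and H7-C7 breaks. H7 is the only atom that changes partner; the skeleton of carbon and oxygen is connected the same way on both sides. The double bonds shift along the chain: C7-C5 rises to a double bond, C8-C4 rises to a double bond, C5-C8 drops to a single bond, and C4-O3 drops to a single bond. The other methyl group on C5 and the difluoromethyl group on C8 appear unchanged on both sides. On the right, C7 is a methylene end and O3 is a hydroxyl oxygen on C4.

Two conventions for these notes. Unless something else is named, barriers are counted from the minimum at the reactant end of the path and given in electronic energy, in the gas phase, at B3LYP-D3(BJ)/def2-SVP. Also, by bond order is meant the Wiberg bond order in the IAO basis, by charge the IAO charge.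

Now the path, with H7 between C7 and O3 as the thing to watch. The point at 26% of the stretch of the path in which the bonds change has an electronic energy at B3LYP-D3(BJ)/def2-SVP in the gas phase of 16.2 kcal/mol above the minimum at the reactant end of the path, with 1.56 Å for H7-O3 (bond order 0.14), 1.14 Å for H7-C7 (0.76).

Where does the transition state lie? The transition state lies at 45% of the stretch of the path in which the bonds change.

How high is it? The calculation gives a 24.2 kcal/mol barrier above the minimum at the reactant end of the path, in electronic energy at B3LYP-D3(BJ)/def2-SVP in the gas phase. Beside that stands a 27.2 kcal/mol barrier above the minimum at the reactant end of the path, in electronic energy at ωB97M-V/def2-TZVP//B3LYP-D3(BJ)/def2-SVP in the gas phase.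

Is the transition state early, central or late? Early or late is judged here by the bond orders: on average the two forming and breaking bonds have come 52% of their way at the transition state (early under 40%, late over 60%), which makes it central; the place on the way, in per cent of the stretch, is a second measure. Along the path the bonds change in one stage.

What do H7-O3 and H7-C7 look like on the far side of the saddle point? The point at 98% of the stretch of the path in which the bonds change has an electronic energy at B3LYP-D3(BJ)/def2-SVP in the gas phase of 10.7 kcal/mol above the minimum at the reactant end of the path, with 0.98 Å for H7-O3 (bond order 0.77), 1.90 Å for H7-C7 (0.07). At 98% of that stretch the path is not yet at its end: the energy there lies 3.6 kcal/mol above the minimum at the product end of the path. The step carries a reaction energy of 7.1 kcal/mol between the minima at the two ends of the path, in electronic energy at B3LYP-D3(BJ)/def2-SVP in the gas phase.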